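Bonds to break in `CC[n:9]1[n:5][c:8](-c2ccc(C(C)=O)cc2)[o:4][c:6]1=O>>CC[N-:9][N+:5]#[C:8]c1ccc(C(C)=O)cc1.O=[C:6]=[O:4]`: C8-O4 and N9-C6, both in the ring, and every other change is a change of order between atoms already joined. As drawn, from left to right, this step is a loss of carbon dioxide from a 1,3,4-oxadiazol-2(3H)-one to a nitrile imine.

The reactant is a single molecule built on a five-membered ring, which runs N9, N5, C8, O4, C6 and back to N9. N9 carries the ethyl group and is joined to N5 and to C6. C6 is the ring's carbonyl carbon: it holds an exocyclic oxygen by a double bond and has N9 and O4 as its ring neighbours. C8 sits between N5 and O4 and carries the aryl substituent, a phenyl ring with an acetyl group para to the point of attachment. The drawing of the ring has a double bond between C8 and N5, and no atom of the reactant bears a formal charge.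

Cutting C8-O4 and N9-C6 opens the ring in two places and gives two molecules. One of them is carbon dioxide, `O=[C:6]=[O:4]`, made of C6, O4 and the former exocyclic oxygen: C6 now bears two double bonds to oxygen, and C6-O4 is one of them. The other is the nitrile imine `CC[N-:9][N+:5]#[C:8]c1ccc(C(C)=O)cc1`, an open chain. Its new feature is the triple bond C8-N5, with the aryl group as the only other substituent on C8. N5 bears a formal positive charge, and N9, still holding its ethyl group, bears a formal negative charge.

Counted from the reactant at its lowest located minimum: electronic energies, gas phase, geometries from B3LYP-D3(BJ)/def2-SVP throughout. +6.3 kcal/mol: by so much this step's barrier moves from B3LYP-D3(BJ)/def2-SVP, 54.7 kcal/mol, to ωB97M-V/def2-TZVP, 61.0 kcal/mol. Eight of ten of the 111 steps of its class computed alike show a move between +5.0 kcal/mol and +6.7 kcal/mol, with a median of +5.7 kcal/mol: this step lies inside that span. Take the barrier at B3LYP-D3(BJ)/def2-SVP of a next step computed alike and add the median of its class; the barrier at ωB97M-V/def2-TZVP should lie within 1.0 kcal/mol of that: in the class itself that held for eight of ten or more of the steps. The bare distance between this step's two barriers is 6.3 kcal/mol; the sum with the median is 60.4 kcal/mol, 0.6 kcal/mol the distance left: within the allowance. This step belongs to the 111 steps counted.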